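`C[N:3](N)[CH2:1]C.N/[CH:8]=[CH:6]\N`

How high is the barrier of this step, and what margin do I keep on a further step of its kind?

Start with the ring of four reacting atoms at the saddle point, C1, N3, C6 and C8, in the reaction `C[N:3](N)[CH2:1]C.N/[CH:8]=[CH:6]\N>>C[N:3](N)[C@@H:6](N)[C@@H:8](N)[CH2:1]C`. The class of this step gathers steps that start from two molecules, drawn from a public data set and recomputed at one level, in each of which, as here, a carbon-carbon bond forms, a carbon-nitrogen bond forms, a carbon-nitrogen bond breaks and a carbon-carbon double bond becomes a single bond. The class takes in which changing bonds share an atom and leaves out all else in a structure; in size the members go up to 10 non-hydrogen atoms.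

The first molecule, `C[CH2:1][N:3](C)N`, is a hydrazine with both carbon groups on one nitrogen: N3 carries a methyl group, an amino group and an ethyl group, and C1 is the methylene carbon of that ethyl group, bonded to N3, to a methyl group and to two hydrogens. The second molecule, `N/[CH:8]=[CH:6]\N`, is an ethene with an amino group on each carbon: C6 and C8 are joined by the double bond, each carries one amino group and one hydrogen, and the two amino groups are drawn on the same side of that bond. C1-N3 breaks. C1-C8 forms, N3-C6 forms, and C6-C8 drops to a single bond. In the product, `C[CH2:1][C@H:8](N)[C@H:6](N)[N:3](C)N`, C6 bears N3 beside its amino group and hydrogen, C8 bears the ethyl group beside its amino group and hydrogen, and both carbons are drawn as stereocentres.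

B3LYP-D3(BJ)/def2-SVP for energies, geometries and harmonic frequencies alike, ideal gases at 298.15 K and 1 atm each; in this class two molecules meet at the saddle point, and barriers count from the separated molecules. To the electronic barrier are added the changes in zero-point energy and thermal enthalpy and the entropy term, which is minus the temperature times the change in entropy. This step's barrier is 70.8 kcal/mol in electronic energy and 84.9 kcal/mol in free energy: a correction of +14.1 kcal/mol. Two molecules become one unit at the saddle point, so free motion turns into vibration: the entropy term alone comes to +14.7 kcal/mol. 210 of this class's steps give a median correction of +14.1 kcal/mol; their middle four fifths span +12.6 kcal/mol to +15.5 kcal/mol; the step told here lies inside that range. An estimate for a further step of the class: its electronic barrier and 14.1 kcal/mol on top, give or take 1.5 kcal/mol; at least four counted steps in five bear that out. Checked on this step itself: 84.9 kcal/mol from the rule, 84.9 kcal/mol from the calculation, a distance of 0.0 kcal/mol, inside the margin.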